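Question: which bonds are made and which change in the step `CC(=O)O/[CH:1]=[CH:2]\[CH:4]=[CH2:8].N#C[C:3]#[CH:5]>>CC(=O)O[C@@H:1]1[CH:2]=[CH:4][CH2:8][C:3](C#N)=[CH:5]1`, and what is its barrier in two calculations on one set of geometries?

As drawn, from left to right, this step is a Diels-Alder reaction with an alkyne as the dienophile.

Two bonds have to be made: C8-C3 and C1-C5. Four further bonds change their order. C2-C1 drops to a single bond, C8-C4 drops to a single bond, and C4-C2 rises to a double bond. C3-C5, a triple bond in the alkyne, becomes a double bond.

The diene is an open chain of four carbons, C1, C2, C4 and C8, with double bonds at its two ends and the single bond C4-C2 between them. C1 bears the ester group through its oxygen, and one hydrogen. C8 is a methylene end. In the alkyne, C3 bears the cyano group and C5 bears one hydrogen. The pairing of the ends is fixed by the drawn product: the methylene end C8 bonds to the cyano-bearing C3, and the ester-bearing C1 bonds to the hydrogen-bearing C5. At the saddle point the reacting atoms C1, C2, C4, C8, C3 and C5 form a ring of six atoms.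

The product holds a new six-membered carbon ring, closed by C8-C3 and C1-C5, with its two double bonds at C4-C2 and C3-C5. C1 now bears the ester oxygen and one hydrogen and is drawn as a stereocentre, and C8 is a ring methylene.

Electronic energies in the gas phase, barriers from the separated molecules; both levels on geometries from B3LYP-D3(BJ)/def2-SVP.

This step's barrier is 16.7 kcal/mol at B3LYP-D3(BJ)/def2-SVP and 19.3 kcal/mol at B3LYP-D3(BJ)/def2-TZVP: it moves by +2.6 kcal/mol.

Over 78 steps of the class, computed alike, that change has a median of +2.5 kcal/mol; its middle eight tenths run from +1.6 kcal/mol to +3.1 kcal/mol: this step lies inside that span.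

What to allow for on a next step of this class computed alike: 0.9 kcal/mol around the barrier at B3LYP-D3(BJ)/def2-SVP with the class's median added, as in eight of ten or more of these steps.

Held against this step: the sum, 19.2 kcal/mol, lies 0.1 kcal/mol from the barrier at B3LYP-D3(BJ)/def2-TZVP, 19.3 kcal/mol: inside the allowance.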